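In `N#CC/[CH:4]=[S+:8]/[O-:1].CC(C)(C)[C:9]#[CH:5]>>CC(C)(C)[C:9]1=[CH:5][O:1][S:8][C@@H:4]1CC#N`, you have two bonds to make, C4-C9 and O1-C5, and two multiple bonds that give up order to make room for them, C4-S8 and C9-C5. As drawn, from left to right, this step is a 1,3-dipolar cycloaddition of a sulfine (a thiocarbonyl oxide) to an alkyne.

What is the first molecule? Read `N#CC/[CH:4]=[S+:8]/[O-:1]` from its cyano end: a cyano group, a methylene carbon, then C4, which carries one hydrogen. C4 is double-bonded to S8, and S8 carries O1. As drawn, S8 bears a formal plus charge and O1 a formal minus charge. And the second molecule? `[CH:5]#[C:9]C(C)(C)C` is a terminal alkyne: C5 carries a hydrogen, and C9 carries a tert-butyl group.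

Which end meets which? C4 of the sulfine bonds to C9, the alkyne carbon with the tert-butyl group, and O1 bonds to C5, the alkyne carbon with the hydrogen. Both new bonds form in the same step. At the saddle point the reacting atoms form a ring of five atoms. C4-S8 drops to a single bond, and C9-C5 drops to a double bond. In the drawing, S8-O1 is a single bond on both sides of the arrow.

What is new in the product? `CC(C)(C)[C:9]1=[CH:5][O:1][S:8][C@@H:4]1CC#N` has a five-membered ring, closed by C4-C9 and O1-C5. C4 now bears a hydrogen and the cyanomethyl group and is a stereocentre as drawn, and the formal charges on S8 and O1 are gone.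

The geometries come from B3LYP-D3(BJ)/def2-SVP; the barriers, electronic energies in the gas phase, count from the separated molecules. At B3LYP-D3(BJ)/def2-SVP this step's barrier is 13.7 kcal/mol, at B3LYP-D3(BJ)/def2-TZVP 21.5 kcal/mol: a move by +7.8 kcal/mol. Eight of ten of the 511 steps of its class computed alike show a move between +6.9 kcal/mol and +9.8 kcal/mol, with a median of +8.2 kcal/mol: this step lies inside that span. For a next step of this class computed alike: add the class's median to the barrier at B3LYP-D3(BJ)/def2-SVP and allow for 1.6 kcal/mol: so near the sum came to the barrier at B3LYP-D3(BJ)/def2-TZVP in eight of ten or more of these steps. For this step the sum is 21.9 kcal/mol and the barrier at B3LYP-D3(BJ)/def2-TZVP 21.5 kcal/mol: 0.4 kcal/mol apart, within the allowance.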